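`C=[C:7]([N:9]=O)/[C:2](C)=[N:6]/O`

Look at N6-N9 and C7-N9 in `C=[C:7]([N:9]=O)/[C:2](C)=[N:6]/O>>C=[C:7]=[C:2](C)[N:6](O)[N:9]=O`: which has to be made, and which has to be broken? A nitrogen-nitrogen bond forms, a carbon-nitrogen bond breaks, a carbon-carbon single bond becomes a double bond and a carbon-nitrogen double bond becomes a single bond: this step and the other members of its class, steps that start from one molecule, taken from a public data set and computed anew, share this pattern of bonds. Membership goes by the changing bonds and by which of them share an atom, not by what else the molecule bears; the largest member has 9 non-hydrogen atoms.

Start with the reactant. C7 carries a methylene end through a double bond, and through N9 it carries a nitroso group, whose nitrogen has its double bond to oxygen. C7 is also joined by a single bond to C2. What does C2 bear? A methyl group and a double bond to N6. N6 carries a hydroxyl group, and C2 and N6 with that hydroxyl group make up an oxime. Now the changes. N6-N9 forms, and you have a new bond between the two nitrogens. C7-N9 breaks, and the nitroso group is lost from carbon. C2-C7 rises to a double bond, and C2-N6 drops to a single bond. Which atoms react? C2, C7, N9 and N6, and at the saddle point they form a ring of four atoms. What do you have on the right? An allene: C7 now has two double bonds, one to its methylene carbon and one to C2, and bears no nitrogen. N6 now bears three single bonds, to C2, to its hydroxyl oxygen and to N9.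

B3LYP-D3(BJ)/def2-SVP, gas phase, for energies, geometries and harmonic frequencies alike; in this class one molecule passes through the saddle point, and both barriers count from the minimum at the reactant end of the path. The energy that vibrations keep at absolute zero, the zero-point energy, differs between starting point and saddle point: that difference is added to the electronic barrier. This step's barrier goes from 45.4 kcal/mol in electronic energy to 43.2 kcal/mol with zero-point energy: by -2.2 kcal/mol. 56 steps of the class are counted: their median correction is -2.1 kcal/mol, and four of five run from -2.8 kcal/mol to -1.5 kcal/mol; this step's correction lies inside that range. A margin of 0.7 kcal/mol around the electronic barrier less 2.1 kcal/mol took in at least four in five of these steps: keep it for a further step. On this step the rule predicts 43.3 kcal/mol, the calculation finds 43.2 kcal/mol, 0.1 kcal/mol away, inside the margin.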